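Which bonds have to break in `CC[C@@:3]1(c2ccc(Br)cc2)[CH2:5][C:9](=O)[O:1]1>>CC[C:3](c1ccc(Br)cc1)=[CH2:5].O=[C:9]=[O:1]`, and between which labelled atoms does a bond order change?

The step drawn here, read from left to right, is a loss of carbon dioxide from a beta-lactone ([2+2] cycloreversion to an alkene).

Two bonds break: C5-C9 and C3-O1. Two others stay in place, and each rises to a double bond: C5-C3 and O1-C9. Nothing forms between atoms that are unbonded in the reactant.

Now look at what these atoms carry in `CC[C@@:3]1(c2ccc(Br)cc2)[CH2:5][C:9](=O)[O:1]1`. The reactant has a four-membered ring of C3, C5, C9 and O1: C3 is joined to C5, C5 to C9, C9 to O1, and O1 back to C3. The two bonds that break share no atom, and the two that rise to double bonds are the other two sides of the ring. C3 is a quaternary carbon bearing four different groups: O1, C5, an ethyl group and a phenyl ring with a bromine atom para to C3. The drawing fixes the configuration at this centre. C5 is a methylene carbon, with two hydrogens and the ring neighbours C3 and C9. C9 is the carbonyl carbon of the ring; it holds an oxygen outside the ring by a double bond, as well as O1 and C5. O1 is the ring oxygen, with C3 and C9 as its neighbours.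

The right side shows two molecules, `[CH2:5]=[C:3](CC)c1ccc(Br)cc1` and `O=[C:9]=[O:1]`. New in the first is the double bond between C3 and C5: C3 now bears the ethyl group, the bromophenyl ring and C5, and C5 is a methylene end. New in the second is the double bond between C9 and O1, which leaves C9 with two double bonds to oxygen.

Counted from the reactant at its lowest located minimum; in this class one molecule passes through the saddle point; all at B3LYP-D3(BJ)/def2-SVP in the gas phase, the geometries and harmonic frequencies too. Added here is the change in zero-point energy, the energy that a molecule's vibrations keep even at absolute zero. The barrier goes from 31.8 kcal/mol in electronic energy to 29.9 kcal/mol with zero-point energy: by -1.9 kcal/mol. 170 reactions of the class are counted: their median correction is -2.4 kcal/mol, and four of five run from -2.8 kcal/mol to -2.0 kcal/mol. A margin of 0.4 kcal/mol around the electronic barrier less 2.4 kcal/mol took in at least four in five of these reactions: keep it for a further reaction. For this reaction the median correction gives 29.4 kcal/mol, the computed barrier 29.9 kcal/mol: a gap of 0.5 kcal/mol, outside the margin. This step's electronic barrier is better taken from ωB97M-V/def2-TZVP, which on the same geometries gives 38.8 kcal/mol.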